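`N[C:6](=[O:8])[CH:7]=[C:4](O)O`

Take the ring of four reacting atoms at the saddle point, C4, C7, C6 and O8, and read those atoms off the reaction as drawn: `N[C:6](=[O:8])[CH:7]=[C:4](O)O>>N[C:6]1=[CH:7][C:4](O)(O)[O:8]1`. The steps of one class all share one pattern of changing bonds between the same elements; in this step a carbon-oxygen bond forms, a carbon-carbon single bond becomes a double bond, a carbon-carbon double bond becomes a single bond and a carbon-oxygen double bond becomes a single bond; the members are steps that start from one molecule, taken from a public data set and computed anew. The sorting looks at the changing bonds and at which of them share an atom, at nothing beyond in the molecule; the members hold up to 8 non-hydrogen atoms.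

What do you have at the start? You have one open chain with no ring in it. Walk along it from the amide end. C6 is the carbon of an amide group: it bears the amino group, a double bond to O8 and a single bond to C7. C7 carries one hydrogen and a double bond to C4. And what sits on C4? Two hydroxyl groups, and C4 ends the chain. Which two atoms have to meet? O8 and C4, which are joined in the reactant only through C6 and C7. Now give each bond its change. C4-O8 forms. C4-C7 drops to a single bond, C6-C7 rises to a double bond, and C6-O8 drops to a single bond. What is new in the product? You now have a ring, with O8 as its one oxygen, bridging C4 and C6. C4 bears three oxygens, the two hydroxyl groups and O8, and C6 bears the amino group and O8 beside its double bond to C7.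

One level throughout, B3LYP-D3(BJ)/def2-SVP, gas phase, geometries and harmonic frequencies included; in this class one molecule passes through the saddle point; each barrier is taken from the minimum at the reactant end of the path. No vibration is ever at rest; what all of them keep at absolute zero is the zero-point energy, and its change enters the barrier. This step's barrier is 57.6 kcal/mol in electronic energy and 57.0 kcal/mol with zero-point energy: a correction of -0.6 kcal/mol. Over 108 counted steps of the class: a median correction of -0.9 kcal/mol, -1.6 kcal/mol to -0.3 kcal/mol for four in five; this step's correction lies inside that range. On a further step of the class take 0.9 kcal/mol off the electronic barrier and keep a margin of 0.7 kcal/mol: that held in at least four of five counted steps. 57.6 kcal/mol less 0.9 kcal/mol leaves 56.7 kcal/mol; computed: 57.0 kcal/mol; the gap, 0.3 kcal/mol, lies inside the margin.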